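`COC(=O)[C:8](C)=[N+:7]=[N-:1].N#C[C:9]#[CH:3]>>COC(=O)[C@@:8]1(C)[N:7]=[N:1][C:9](C#N)=[CH:3]1`

`C[C:8](c1ccccc1)=[N+:7]=[N-:1].N#C[C:9]#[CH:3]>>C[C@@:8]1(c2ccccc2)[N:7]=[N:1][C:9](C#N)=[CH:3]1`

Read from left to right, both reactions drawn here are of one class: each is a 1,3-dipolar cycloaddition of a diazo compound to an alkyne.

One group separates the two reactions: the methoxycarbonyl member carries a methoxycarbonyl group on C8 of the diazo compound, and the phenyl member carries a phenyl ring there. In each diazo compound C8 also bears a methyl group and is double-bonded to N7, the central nitrogen, which is in turn double-bonded to the terminal nitrogen N1. N7 carries the formal positive charge and N1 the formal negative charge. The partner in both members is the same alkyne, cyanoacetylene: C9 bears a cyano group and is triple-bonded to C3, which bears one hydrogen. Two bonds form in each reaction, C8-C3 and N1-C9, and no bond breaks. C8-N7 drops to a single bond, and C3-C9 is a double bond in the product. The varied group sits directly on C8, an atom that gains a bond. Each product is a five-membered ring of C8, N7, N1, C9 and C3, with N7 and N1 joined by a double bond. C8 is a ring carbon with four single bonds, holding the methyl group and the varied group, and the cyano group stays on C9.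

The zero of both barriers is the separated molecules; the barriers are told at B3LYP-D3(BJ)/def2-SVP, in the gas phase, all of them; gaps of 1.0 kcal/mol or less are left uncalled; one set of geometries, from B3LYP-D3(BJ)/def2-SVP, serves both kinds of energy, and the harmonic frequencies come from there too; for the free energies every molecule counts as an ideal gas at 1 atm and 298.15 K; from two separated molecules a barrier in free energy also counts the free motion that is lost when the two move as one at the saddle point, which the electronic energy leaves out.

In electronic energy one finds a barrier of 9.8 kcal/mol for the methoxycarbonyl member and of 6.9 kcal/mol for the phenyl member: the phenyl member has the lower one, by 2.9 kcal/mol.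

The methoxycarbonyl member's barrier stands at 21.8 kcal/mol and the phenyl member's at 18.5 kcal/mol in free energy: the phenyl member has the lower one, by 3.3 kcal/mol.

Between electronic energy and free energy the two barriers move by +12.0 kcal/mol (the methoxycarbonyl member) and +11.6 kcal/mol (the phenyl member); with its sign, as the phenyl member's barrier less the methoxycarbonyl member's, the gap reads -2.9 kcal/mol and then -3.3 kcal/mol: a move of 0.4 kcal/mol.

Across 327 counted pairs of 313 reactions in this class, the median size of a barrier's move is 12.8 kcal/mol, that of a gap's move 0.6 kcal/mol; 1.1 kcal/mol or less holds for eight of ten gaps; 226 of the pairs have a gap that is called in electronic energy: in free energy the order is kept in 196 of these, turned round in none and too close to call in 30; the count holds this pair too.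

As for a further pair of this class, what the gap is in electronic energy serves as the estimate in free energy, and 1.1 kcal/mol is what eight of ten keep within; the barriers themselves move at least twice as far: 12.8 kcal/mol in the median against 0.6 kcal/mol; how true the harmonic treatment is lies outside these numbers.

This pair's own move of the gap, 0.4 kcal/mol, lies within the 1.1 kcal/mol of eight in ten; the pair's order holds: the phenyl member has the lower barrier in electronic energy and in free energy.

How often such an estimate holds was counted on some computed cases of the class; for further cases it may hold less often.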